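`C[C@H:7](c1ccccc1)[CH2:4][O:1][CH:9]=[O:6]>>C[C:7](c1ccccc1)=[CH2:4].[O:1]=[CH:9][OH:6]`

`COC[C@@H:7](C)[CH2:4][O:1][CH:9]=[O:6]>>COC[C:7](C)=[CH2:4].[O:1]=[CH:9][OH:6]`

Each of the two reactions drawn here, read from left to right, is an ester pyrolysis (syn elimination of an acid from a carboxylic or carbonic ester).

The single change between the two structures is the group on C7: the phenyl member carries a phenyl ring there, and the methoxymethyl member carries a methoxymethyl group, a methylene joined to a methoxy oxygen. This group sits directly on C7, an atom that loses its bond to H7. The rest of the drawing is shared. C7 also bears a methyl group and the hydrogen H7, and it is joined to the methylene carbon C4. C4 carries O1, the alcohol-side oxygen of a formate ester; O1 is bonded to the formyl carbon C9, and C9 is double-bonded to the carbonyl oxygen O6. In both reactions one bond forms, H7-O6, and two bonds break, H7-C7 and C4-O1. C7-C4 rises to a double bond, O1-C9 rises to a double bond, and C9-O6 drops to a single bond. At the transition state, H7, C7, C4, O1, C9 and O6 form a ring of six atoms. The phenyl member gives an alkene with phenyl and methyl on C7 and a terminal methylene at C4. The methoxymethyl member gives an alkene with methoxymethyl and methyl on C7 and the same terminal methylene. Each also gives formic acid.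

A barrier means, for both members, the height above the reactant at its lowest located minimum; one set of geometries, from B3LYP-D3(BJ)/def2-SVP, serves both kinds of energy, and the harmonic frequencies come from there too; all barriers here come from one level, B3LYP-D3(BJ)/def2-SVP, in the gas phase; gaps of 1.0 kcal/mol or less are left uncalled; a free energy here means 298.15 K and an ideal gas at 1 atm for every molecule. In electronic energy one finds a barrier of 47.1 kcal/mol for the phenyl member and of 50.4 kcal/mol for the methoxymethyl member: the phenyl member has the lower one, by 3.3 kcal/mol. In free energy, the phenyl member has a barrier of 43.5 kcal/mol and the methoxymethyl member one of 44.6 kcal/mol, a gap of 1.1 kcal/mol with the phenyl member as the lower. From electronic energy to free energy the phenyl member's barrier moves by -3.6 kcal/mol and the methoxymethyl member's by -5.8 kcal/mol; with its sign, as the methoxymethyl member's barrier less the phenyl member's, the gap reads +3.3 kcal/mol and then +1.1 kcal/mol: a move of 2.2 kcal/mol. Over 157 counted pairs, made of 169 reactions of this class, a gap moves by 0.4 kcal/mol in the median where a barrier moves by 4.9 kcal/mol (sizes alone), and by 1.1 kcal/mol or less in eight pairs of ten; counted over the 105 pairs whose gap is called in electronic energy: the same order in free energy in 98, the other order in none, too close to call in 7; the count holds this pair too. As for a further pair of this class, what the gap is in electronic energy serves as the estimate in free energy, and 1.1 kcal/mol is what eight of ten keep within; against a gap's 0.4 kcal/mol, a barrier's own median move is 4.9 kcal/mol: twice as much or more; how true the harmonic treatment is lies outside these numbers. For this pair the gap's move is 2.2 kcal/mol: beyond the 1.1 kcal/mol of eight in ten; and the order stands: the lower barrier is the phenyl member's in electronic energy and in free energy.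

How often such an estimate holds was counted on some computed cases of the class; for further cases it may hold less often.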